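`CC(C)(C)[C:2]#[N+:8][CH2-:5].c1coc([C:9]#[CH:7])n1>>CC(C)(C)[C:2]1=[N:8][CH2:5][CH:7]=[C:9]1c1ncco1`

`COc1ccc([C:2]#[N+:8][CH2-:5])cc1.c1coc([C:9]#[CH:7])n1>>COc1ccc([C:2]2=[N:8][CH2:5][CH:7]=[C:9]2c2ncco2)cc1`

The two reactions shown share their class: either one, taken from left to right as drawn, is a 1,3-dipolar cycloaddition of a nitrile ylide to an alkyne.

Both reactions have the same alkyne on the left-hand side: its terminal carbon C7 bears hydrogen, and its inner carbon C9 bears an oxazole ring. Beside it stands a nitrile ylide, with C2 triple-bonded to N8 and N8 bonded to the methylene carbon C5; N8 carries a formal positive charge and C5 a formal negative one. The right-hand side of each reaction is a single molecule holding a five-membered ring with one nitrogen atom. That ring closes through two new bonds, C2-C9 and C5-C7. C9-C7 is a triple bond on the left-hand side and a double bond on the right-hand side, and the carbon-nitrogen triple bond likewise appears there as a double bond. No pair of atoms bonded on the left-hand side is unbonded on the right-hand side, and the formal charges on N8 and C5 are absent there. The one group changed is the substituent on C2: tert-butyl in the tert-butyl member, 4-methoxyphenyl in the 4-methoxyphenyl member. On the left-hand side it stands directly on C2, an atom at which a new bond forms. On the right-hand side it stands on that same atom, now a ring carbon bonded to N8 and C9. The methoxy group of the 4-methoxyphenyl member lies beyond the benzene ring, para to C2, on both sides.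

Structures are not part of the comparison: reactants and products are the gas-phase ones in both media; for both members the reaction energy is taken between the separate, relaxed molecules of the two sides, right-hand side less left-hand side; a difference of 1.0 kcal/mol or less is too close to call; above that, the lower reaction energy is the more negative or less positive one; the reaction energies compared are electronic ones, from the single level B3LYP-D3(BJ)/def2-SVP.

The tert-butyl member's reaction energy in the gas phase amounts to -97.1 kcal/mol, the 4-methoxyphenyl member's to -93.3 kcal/mol; the two differ by 3.8 kcal/mol, with the tert-butyl member the lower.

In a conductor-like polarizable continuum model of acetonitrile the reaction energy of the tert-butyl member is -94.8 kcal/mol and that of the 4-methoxyphenyl member -92.4 kcal/mol: a difference of 2.4 kcal/mol, and the tert-butyl member lies lower.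

On paper, the 4-methoxyphenyl member's reaction forwards and the tert-butyl member's backwards add up to an exchange, whose energy is the 4-methoxyphenyl member's reaction energy less the tert-butyl member's.

The step from the gas phase to the conductor-like model of acetonitrile changes the reaction energy of the tert-butyl member by +2.3 kcal/mol and that of the 4-methoxyphenyl member by +0.9 kcal/mol; the difference was +3.8 kcal/mol and becomes +2.4 kcal/mol: a change of 1.4 kcal/mol.

The count for this class covers 175 pairs built from 187 reactions: 0.3 kcal/mol is the median size of a difference's change, 1.0 kcal/mol that of a reaction energy's shift; in eight pairs out of ten the change is 0.6 kcal/mol or less; a lower member can be named in the gas phase in 99 pairs: in the conductor-like model of acetonitrile the same member is lower in 87, the other in none, and the call is too close in 12; this pair was itself counted.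

For one more pair from the class, the difference in the gas phase serves as the estimate in the conductor-like model of acetonitrile, to within 0.6 kcal/mol eight times out of ten; of the 99 ranked pairs the ranking survives in 87; one reaction energy alone shifts by 1.0 kcal/mol in the median, at least double the 0.3 kcal/mol of a difference; the accuracy of the continuum model is not what these counts test.

This pair's own difference changes by 1.4 kcal/mol between the two settings, outside the rule's 0.6 kcal/mol; the ranking is the same both times: the tert-butyl member lies lower in the gas phase and in the conductor-like model of acetonitrile.

How often such an estimate holds was counted on some computed cases of the class; for further cases it may hold less often.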